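Let me begin with what the forecaster could see. It had the structures, the bonds that change, the level, the medium and the question. It had no number from the calculation. I start from that same place and read the drawing.

I write the step down: `Br/[CH:7]=[CH:5]/[CH:3]=[CH2:6].Fc1ccc(C[CH:9]=[O:8])cc1>>Fc1ccc(C[C@H:9]2[CH2:6][CH:3]=[CH:5][C@H:7](Br)[O:8]2)cc1`. The step drawn here, read from left to right, is a hetero-Diels-Alder reaction of a diene with a heterodienophile. Partner A is `[CH2:6]=[CH:3]/[CH:5]=[CH:7]/Br`, which bears C3, C5, C6 and C7, and partner B is `[O:8]=[CH:9]Cc1ccc(F)cc1`, which bears O8 and C9.

Now I read the atoms. C6 is the methylene end of the chain. C7 is the other end, and it carries the bromine. C9 is the carbonyl carbon, and it bears the fluorophenylmethyl group. O8 is the carbonyl oxygen. Two bonds form: C6-C9 and C7-O8. A ring of six atoms closes. C3-C5 rises to a double bond. C6-C3 drops to a single bond. C5-C7 drops to a single bond. C9-O8 drops to a single bond. That much I can commit to from the drawing alone.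

Next comes the forecaster's reasoning. The forecaster reasoned that the carbonyl would be a strongly polarized partner. It expected an electrophilic carbon and a nucleophilic oxygen, so C6-C9 should be the more advanced bond. It expected C7-O8 to trail. The forecaster thought the bromine would make C7 less willing to approach the oxygen closely. It also thought the bromine would stabilize a partial positive charge on C7. The forecaster judged an aldehyde with no acid present to be a poor partner for a diene. It assumed the bromine would do nothing notable for the electron supply of the diene. It expected a barrier above that of an ordinary all-carbon cycloaddition. It pictured C6-C9 as moderately advanced. It pictured the carbon-oxygen distance as considerably stretched. The forecaster concluded that one advanced bond and one trailing bond would place the transition state centrally on the path.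

Now I turn to the calculation, and I take the saddle point itself. The optimised structure has a single imaginary frequency of 578i cm-1. I start with the carbon-carbon contact, which stands with C6-C9 at 2.00 Å at the transition state. The forecast of 2.05 Å for C6-C9 proved 0.05 Å too long, which counts as a hit. On the oxygen side I read C7-O8 at 2.07 Å. The forecast of 2.35 Å for C7-O8 proved 0.28 Å too long. The product has C6-C9 at 1.53 Å at the product end of the path and C7-O8 at 1.36 Å.

Energies are next. Unless something else is named, barriers are counted from the separated molecules and given in electronic energy, in the gas phase, at ωB97X-D/def2-TZVP//B3LYP-D3(BJ)/def2-SVP. The whole step carries a -32.6 kcal/mol reaction energy between the separate, relaxed molecules of the two sides, in electronic energy at ωB97X-D/def2-TZVP//B3LYP-D3(BJ)/def2-SVP in the gas phase. What about the frontier orbitals? The gap from the HOMO of partner A to the LUMO of partner B at B3LYP-D3(BJ)/def2-SVP, 5.6 eV, and the gap from the HOMO of partner B to the LUMO of partner A at B3LYP-D3(BJ)/def2-SVP, 5.4 eV, are about the same. I split the cost of reaching the saddle point by partner. The 26.0 kcal/mol of electronic energy to distort partner A, the 15.9 kcal/mol of electronic energy to distort partner B and the electronic interaction energy of -24.4 kcal/mol between them add up to the barrier of 17.5 kcal/mol in electronic energy above the separated molecules at B3LYP-D3(BJ)/def2-SVP in the gas phase. For the barrier itself I have a barrier that comes to 25.1 kcal/mol above the separated molecules, in electronic energy at ωB97X-D/def2-TZVP//B3LYP-D3(BJ)/def2-SVP in the gas phase. The blind forecast of 28.0 kcal/mol for the barrier in electronic energy above the separated molecules at ωB97X-D/def2-TZVP//B3LYP-D3(BJ)/def2-SVP in the gas phase proved 2.9 kcal/mol too high.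

One more convention comes before the last question. The charges are IAO charges and the bond orders are of Wiberg's kind, in the IAO basis, at B3LYP-D3(BJ)/def2-SVP. The two new contacts stand at a C6-C9 bond order of 0.50 at the transition state and a C7-O8 bond order of 0.33. Within partner A I read a C3-C5 bond order of 1.43, a C6-C3 bond order of 1.39 and a C5-C7 bond order of 1.44. The carbonyl of partner B shows a C9-O8 bond order of 1.43. C6-C9 has covered 50% of the way to its product bond order. C7-O8 has covered 30% of the way to its product bond order. On average the two forming bonds stand at 40% of their change in bond order. The structure also has a synchronicity of 0.76 at the transition state. Where on the path does that leave the saddle point? The blind forecast that the transition state would be central holds: the saddle point is central.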